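In `C=[C:1]=[CH:9][CH2:6][CH2:2][CH:4]=[CH2:7]` the carbon C1 is the central atom of an allene: on one side it carries a terminal methylene group, on the other it is doubly bonded to C9. C9 is joined to the methylene carbon C6, C6 to a second methylene carbon C2, and C2 to the vinyl group made of C4 and C7. The six atoms C1, C9, C6, C2, C4 and C7 thus form an open chain whose two ends can meet. In the product `C=[C:1]([CH:9]=[CH2:6])[CH2:7][CH:4]=[CH2:2]` the bond C1-C7 forms and the bond C6-C2 breaks. C9-C6 rises to a double bond and C2-C4 rises to a double bond, whereas C1-C9 drops to a single bond and C4-C7 drops to a single bond. The methylene group outside the chain keeps its double bond to C1, so the product holds two double bonds on neighbouring carbons, joined through C1-C9, and an allyl group on C1. At the transition state the reacting atoms form a ring of six atoms in a boat shape.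

From the structures the forecaster expected a release of energy. The forecaster reasoned that a cumulated pair of double bonds is traded for a conjugated diene, while the isolated alkene would remain on both sides. For the barrier the forecaster assumed a chair-shaped rearrangement of the unsubstituted parent as its starting value. It reasoned that the allene end should reduce this value, since the developing conjugation would already be felt at the saddle point. The forecaster argued that the boat shape would add a penalty, because the two three-carbon fragments would lie eclipsed and the filled orbitals on C9 and C4 would repel each other.

For every energy that comes now, the level is ωB97M-V/def2-TZVP//B3LYP-D3(BJ)/def2-SVP in the gas phase and the energies are given in electronic energy, unless something else is named; a barrier is counted from the reactant at its lowest located minimum. For the saddle point the calculation gives a barrier of 45.6 kcal/mol in electronic energy above the reactant at its lowest located minimum at ωB97M-V/def2-TZVP//B3LYP-D3(BJ)/def2-SVP in the gas phase. On the height of this climb, the blind forecast of 33.0 kcal/mol for the barrier in electronic energy above the reactant at its lowest located minimum at ωB97M-V/def2-TZVP//B3LYP-D3(BJ)/def2-SVP in the gas phase came out 12.6 kcal/mol too low. For the balance of the two sides the calculation gives a reaction energy of -12.7 kcal/mol in electronic energy between the separate, relaxed molecules of the two sides at ωB97M-V/def2-TZVP//B3LYP-D3(BJ)/def2-SVP in the gas phase, and the blind forecast of -15.0 kcal/mol for the reaction energy in electronic energy between the separate, relaxed molecules of the two sides at ωB97M-V/def2-TZVP//B3LYP-D3(BJ)/def2-SVP in the gas phase came out 2.3 kcal/mol too low.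

The same saddle point carries other numbers once the level is changed: on this one geometry the barrier in electronic energy above the reactant at its lowest located minimum in the gas phase comes to 39.8 kcal/mol at B3LYP-D3(BJ)/def2-SVP, 39.3 kcal/mol at B3LYP-D3(BJ)/6-31G(d), 46.1 kcal/mol at ωB97X-D/6-311+G(d,p), 46.5 kcal/mol at ωB97X-D/def2-SVP and 45.6 kcal/mol at ωB97M-V/def2-TZVP. The shifts come one by one. Going from B3LYP-D3(BJ)/def2-SVP to B3LYP-D3(BJ)/6-31G(d)//B3LYP-D3(BJ)/def2-SVP, in electronic energy in the gas phase, moves the barrier by 0.4 kcal/mol, which counts as about the same. Going from B3LYP-D3(BJ)/def2-SVP to ωB97X-D/6-311+G(d,p)//B3LYP-D3(BJ)/def2-SVP, in electronic energy in the gas phase, raises the barrier by 6.3 kcal/mol. Going from B3LYP-D3(BJ)/def2-SVP to ωB97X-D/def2-SVP//B3LYP-D3(BJ)/def2-SVP, in electronic energy in the gas phase, raises the barrier by 6.7 kcal/mol. The medium is varied next. For acetonitrile, going from the gas phase to a conductor-like polarizable continuum model of acetonitrile at B3LYP-D3(BJ)/def2-SVP, in electronic energy, moves the barrier by 0.1 kcal/mol, which counts as about the same, and going from the gas phase to the SMD (solvation model based on density) continuum model of acetonitrile at B3LYP-D3(BJ)/def2-SVP, in electronic energy, moves the barrier by 0.2 kcal/mol, which counts as about the same. For toluene, going from the gas phase to a conductor-like polarizable continuum model of toluene at B3LYP-D3(BJ)/def2-SVP, in electronic energy, moves the barrier by 0.0 kcal/mol, which counts as about the same, and going from the gas phase to the SMD (solvation model based on density) continuum model of toluene at B3LYP-D3(BJ)/def2-SVP, in electronic energy, moves the barrier by 0.5 kcal/mol, which counts as about the same.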